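Given the step `CC(C)[C:4]1=[CH:7][C:2](=O)[C@@H:5]1C#N>>CC(C)/[C:4]([CH:7]=[C:2]=O)=[CH:5]\C#N`, which bonds have to be made and broken, and what barrier does the calculation give for it? The step drawn here, read from left to right, is an electrocyclic ring opening of a cyclobutenone to a vinylketene. The one bond that has to be broken is C2-C5. What has to be made is bond order between atoms already joined: C2-C7 rises to a double bond, C4-C5 rises to a double bond, and C7-C4 drops to a single bond. In the reactant, C2, C5, C4 and C7 make up a four-membered ring, and the ring's one carbon-carbon double bond lies between C4 and C7. C2 is the carbonyl carbon of the ring, bonded to its oxygen and to the ring atoms C5 and C7. C4 bears the isopropyl group and C7 bears a hydrogen. C5 bears a hydrogen and the cyano group, and it is the one stereocentre of the molecule. The bond that breaks therefore joins the carbonyl carbon to the carbon with the cyano group, and the isopropyl group stands on the other ring neighbour of C5. The product is an open chain. New in it is the ketene unit, in which C2 bears the oxygen and C7 through two double bonds, and the alkene unit between C4 and C5, drawn with the cyano group on the same side as the isopropyl group. C5 has ceased to be a stereocentre. Geometries from B3LYP-D3(BJ)/def2-SVP; on them electronic energies in the gas phase, barriers from the minimum at the reactant end of the path. At B3LYP-D3(BJ)/def2-SVP this step's barrier is 17.6 kcal/mol, at B3LYP-D3(BJ)/def2-TZVP 16.5 kcal/mol: a move by -1.1 kcal/mol. Of its class 95 steps are computed alike: for them that move has a median of -1.4 kcal/mol, and eight of ten lie between -1.9 kcal/mol and -1.1 kcal/mol: this step lies at the upper edge of that span. What to allow for on a next step of this class computed alike: 0.5 kcal/mol around the barrier at B3LYP-D3(BJ)/def2-SVP with the class's median added, as in eight of ten or more of these steps. This step's own sum, 16.2 kcal/mol, misses its barrier at B3LYP-D3(BJ)/def2-TZVP by 0.3 kcal/mol: within the allowance; taken as it is, the barrier at B3LYP-D3(BJ)/def2-SVP misses that at B3LYP-D3(BJ)/def2-TZVP by 1.1 kcal/mol; this step is one of the 95 steps counted.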